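`C[CH:1]=[C:5]=O.C1COC(C[CH:4]=[O:2])O1>>C[C@@H:1]1[C:5](=O)[O:2][C@@H:4]1CC1OCCO1`

`O=[C:5]=[CH:1]Br.C1COC(C[CH:4]=[O:2])O1>>O=[C:5]1[C@@H:1](Br)[C@@H:4](CC2OCCO2)[O:2]1`

The two reactions shown share their class: either one, taken from left to right as drawn, is a [2+2] cycloaddition of a ketene with a carbonyl compound to a beta-lactone.

In both the methyl member and the bromo member, one reactant is the same aldehyde: its carbonyl carbon C4 is double-bonded to O2 and carries a methylene carbon, which joins it to a five-membered ring with two oxygen atoms. The other reactant on the left-hand side is a ketene, in which C1 is double-bonded to C5 and C5 is also double-bonded to an unlabelled oxygen atom. The right-hand side of each reaction is one molecule, a beta-lactone: C1, C5, O2 and C4 make up a four-membered ring, in which C5 is the carbonyl carbon. Two bonds form, C1-C4 and C5-O2. The C1-C5 double bond drops to a single bond, and the C4-O2 double bond drops to a single bond. The changed group stands on C1, an atom whose bonds change. C1 carries a methyl group in the methyl member and a bromine atom in the bromo member. On the left-hand side, that group sits on the ketene carbon C1; on the right-hand side, it sits on the ring carbon C1, bonded to both C4 and C5.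

Both reaction energies are defined alike: the difference between the separate, relaxed molecules of the two sides, with the left-hand side subtracted; two reaction energies within 1.0 kcal/mol of each other are too close to call; otherwise the more negative one is named as the lower; the level B3LYP-D3(BJ)/def2-SVP and the gas phase are common to the four reaction energies; structures are not part of the comparison: reactants and products are those of B3LYP-D3(BJ)/def2-SVP, and so are the harmonic frequencies; in the free energies the temperature is 298.15 K and each molecule is an ideal gas at 1 atm; a product that is one molecule has less free motion than the two reactants had, and only the free energy counts that loss of entropy. In electronic energy the reaction energy of the methyl member is -35.6 kcal/mol and that of the bromo member -37.1 kcal/mol; the bromo member's reaction energy is the lower of the two, by 1.5 kcal/mol. In free energy, -16.6 kcal/mol is computed as the reaction energy of the methyl member, -18.9 kcal/mol as that of the bromo member, so that the bromo member lies 2.3 kcal/mol lower. Run the bromo member's reaction forwards and the methyl member's backwards, on paper: the energy of that exchange is the bromo member's reaction energy less the methyl member's. The shifts from electronic energy to free energy are +19.0 kcal/mol (the methyl member) and +18.2 kcal/mol (the bromo member): the difference goes from -1.5 kcal/mol to -2.3 kcal/mol, a change of 0.8 kcal/mol. Within the class (461 counted pairs from 357 reactions), a pair's difference changes by a median of 0.3 kcal/mol, against 18.1 kcal/mol for a reaction energy alone, both as sizes; in eight pairs out of ten the change is 0.7 kcal/mol or less; a lower member can be named in electronic energy in 393 pairs: in free energy the same member is lower in 378, the other in none, and the call is too close in 15; this pair is part of that count. On a further pair from this class, the difference in free energy can be put equal to the one in electronic energy, a rule that is off by 0.7 kcal/mol or less eight times out of ten; in 378 of the 393 ranked pairs the lower member stays the same; one reaction energy alone shifts by 18.1 kcal/mol in the median, at least double the 0.3 kcal/mol of a difference; the accuracy of the harmonic treatment is not what these counts test. The rule, applied to this pair, misses by 0.8 kcal/mol, outside the 0.7 kcal/mol allowed; the bromo member stays the lower member, in electronic energy and in free energy.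

How often such an estimate holds was counted on some computed cases of the class; for further cases it may hold less often.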